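In `C[c:4]1[cH:8][cH:9]c(=O)o[cH:6]1.c1coc([C:1]#[CH:7])n1>>C[C:4]1=[CH:8][C@H:9]2C(=O)O[C@@H:6]1[CH:7]=[C:1]2c1ncco1`, the groups at the reacting atoms can be read off the drawing. The pyrone `C[c:4]1[cH:8][cH:9]c(=O)o[cH:6]1` is a six-membered ring of five carbons and one ring oxygen, with the lactone carbonyl carbon between that oxygen and C9. C9 carries a hydrogen and stands next to the carbonyl carbon. C6 also carries a hydrogen and is bonded directly to the ring oxygen. C4, next to C6, bears the methyl group, and C8, between C4 and C9, bears a hydrogen. The alkyne `[CH:7]#[C:1]c1ncco1` offers two reacting atoms. C1 bears the oxazole ring, attached through the ring carbon that lies between the oxazole oxygen and the oxazole nitrogen, and C7 is the terminal alkyne carbon, with its hydrogen. As drawn, from left to right, this step is a Diels-Alder reaction of a 2-pyrone with an alkyne. Two bonds form in this step. C9-C1 joins the pyrone carbon beside the carbonyl carbon to the alkyne carbon that bears the oxazole ring. C6-C7 joins the pyrone carbon beside the ring oxygen to the terminal alkyne carbon. Within the former pyrone ring, C8-C4 rises to a double bond. C9-C8 drops to a single bond, and C4-C6 drops to a single bond as well. C1-C7 goes from a triple bond to a double bond. The carbon-oxygen bonds of the lactone group stay in place. The product `C[C:4]1=[CH:8][C@H:9]2C(=O)O[C@@H:6]1[CH:7]=[C:1]2c1ncco1` is a bridged lactone with C9 and C6 as its bridgeheads, each bearing a hydrogen. Three bridges of two atoms link them: C8 and C4, with the methyl group on C4; C1 and C7, with the oxazole ring on C1; and the carbonyl carbon and the ring oxygen of the lactone. The carbonyl carbon stands on C9 and the ring oxygen on C6. C4 is bonded to C6 and C1 to C9, and these two substituted bridge atoms therefore stand at opposite bridgeheads. C9 and C6 are the two stereocentres of the drawn product. Counted from the complex of the two partners, the energies are electronic, at B3LYP-D3(BJ)/def2-SVP in the gas phase; how far a bond has come is measured by the share made of its change in Wiberg bond order from end to end of the path. This step's barrier is 23.2 kcal/mol and its reaction energy -37.5 kcal/mol. At the saddle point C9-C1 measures 2.34 Å (bond order 0.26) and C6-C7 measures 2.17 Å (bond order 0.36). At the saddle point the two forming bonds have come 31% of their way on the mean; its class, 234 steps computed alike, has a median of 33%, with eight of ten from 31% to 35%: this step lies at the lower edge of that span, within a point of its end. Of these steps the half with a reaction energy of -32.0 kcal/mol or under has its saddle points at a median of 32%, the other half at 34%: in this class the bonds have come less far at the saddle points of the more downhill steps; this step is of the more downhill half. Three classes computed alike, in the order of their median reaction energies, each with that median and with the median of how far the bonds have come at its saddle points: a gas-phase shift of a hydrogen from oxygen to silicon within the Lewis adduct of a silylene with a single water or alcohol molecule, the second half of the insertion into the O-H bond, 99 steps: -55.3 kcal/mol, 60%; this step's class, 234 steps: -32.0 kcal/mol, 33%; a 1,3-dipolar cycloaddition of a nitrone to a carbonyl group, 31 steps: -6.6 kcal/mol, 47%. In this step's class the bonds have come within 2 points of the class's median in eight of ten or more of the steps: so much to allow for on a next step of the class; less far the more downhill that next step is.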